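Which groups stand at the atoms that will react? The azide `N#Cc1ccc([N:7]=[N+:4]=[N-:1])cc1` bears a phenyl ring with a cyano group on N7, N4 stands in the middle of the chain, and N1 at its end carries no substituent. The alkyne `CO[C:5]#[C:3]C` has a methoxy group on C5 and a methyl group on C3, and these two carbons share the triple bond.

Which bonds can form between them? Each end of the azide can meet each end of the alkyne, and two orientations result. One is drawn as `N#Cc1ccc([N:7]=[N+:4]=[N-:1])cc1.CO[C:5]#[C:3]C>>CO[c:5]1[n:1][n:4][n:7](-c2ccc(C#N)cc2)[c:3]1C`: N7-C3 forms and N1-C5 forms, and the methoxy-bearing carbon ends up at the terminal nitrogen, in `COc1nnn(-c2ccc(C#N)cc2)c1C`. The other is drawn as `N#Cc1ccc([N:7]=[N+:4]=[N-:1])cc1.CO[C:5]#[C:3]C>>CO[c:5]1[n:7](-c2ccc(C#N)cc2)[n:4][n:1][c:3]1C`: N7-C5 forms and N1-C3 forms, and the methoxy-bearing carbon ends up at the substituted nitrogen, in `COc1c(C)nnn1-c1ccc(C#N)cc1`. Each product is a triazole, a five-membered ring that holds all three nitrogens and both alkyne carbons.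

Which orientation should the structures favour? The forecaster reasoned that the cyano group would drain electron density from the azide. It reasoned that the oxygen lone pair of the methoxy group would polarize the triple bond, with C3 as the nucleophilic end and C5 as the electrophilic end. The forecaster argued that the azide would be polarized the opposite way, with N7 as the relatively nucleophilic end and N1 as the electrophilic end. Matched ends should then pair C3 with N1 and C5 with N7. The forecaster expected that the path with the methoxy-bearing carbon at substituted nitrogen would have the lower barrier. It guessed a figure for the gap between the two barriers as well.

Unless something else is named, an energy here is an electronic energy at ωB97M-V/def2-TZVP on geometries from B3LYP-D3(BJ)/def2-SVP in the gas phase and a barrier is counted from the separated molecules. The blind forecast that the methoxy-bearing carbon at substituted nitrogen path would have the lower barrier holds: the barrier in electronic energy above the separated molecules at ωB97M-V/def2-TZVP//B3LYP-D3(BJ)/def2-SVP in the gas phase on the methoxy-bearing carbon at substituted nitrogen path, 18.5 kcal/mol, is lower than that on the methoxy-bearing carbon at terminal nitrogen path, 22.4 kcal/mol. Now the size of the gap: the blind forecast of 3.0 kcal/mol for the gap by which the methoxy-bearing carbon at substituted nitrogen path would lie below the other, both barriers taken in electronic energy above the separated molecules at ωB97M-V/def2-TZVP//B3LYP-D3(BJ)/def2-SVP in the gas phase, came out 0.9 kcal/mol too small, which counts as a hit.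

How do the two paths stand against each other? The methoxy-bearing carbon at substituted nitrogen path is favoured over the methoxy-bearing carbon at terminal nitrogen path, of the paths computed. In the calculation, the barrier in electronic energy above the separated molecules at ωB97M-V/def2-TZVP//B3LYP-D3(BJ)/def2-SVP in the gas phase of the methoxy-bearing carbon at substituted nitrogen path lies 3.9 kcal/mol below that of the methoxy-bearing carbon at terminal nitrogen path.

How far have the new bonds come at the two transition states? The charges are IAO charges and the bond orders are of Wiberg's kind, in the IAO basis, at B3LYP-D3(BJ)/def2-SVP. The transition state is early in both paths.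

How do the two forming bonds compare on each path? Take the path with the methoxy-bearing carbon at terminal nitrogen. N1-C5 at the transition state of the methoxy-bearing carbon at terminal nitrogen path, 2.12 Å, is shorter than N7-C3, 2.34 Å. The path with that carbon at substituted nitrogen comes next. N7-C5 at the transition state of the methoxy-bearing carbon at substituted nitrogen path, 2.22 Å, and N1-C3, 2.21 Å, are about the same, and N1-C3 and N7-C5 are about equally far along at the transition state of the methoxy-bearing carbon at substituted nitrogen path.

Where does charge sit at the transition states? N7 bears the aryl ring on both paths, and the charge on N7 at the transition state of the methoxy-bearing carbon at substituted nitrogen path, -0.17 e, is more positive than that at the transition state of the methoxy-bearing carbon at terminal nitrogen path, -0.20 e. The methoxy-bearing carbon appears as C5 with a charge of 0.12 e at the transition state of the methoxy-bearing carbon at terminal nitrogen path and as C5 with a charge of 0.15 e at the transition state of the methoxy-bearing carbon at substituted nitrogen path. The methyl-bearing carbon appears as C3 with a charge of -0.06 e at the transition state of the methoxy-bearing carbon at terminal nitrogen path and as C3 with a charge of -0.13 e at the transition state of the methoxy-bearing carbon at substituted nitrogen path.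

What remains once the rings have closed? The reaction energy in electronic energy between the separate, relaxed molecules of the two sides at ωB97M-V/def2-TZVP//B3LYP-D3(BJ)/def2-SVP in the gas phase on the methoxy-bearing carbon at substituted nitrogen path, -75.5 kcal/mol, is higher than that on the methoxy-bearing carbon at terminal nitrogen path, -79.0 kcal/mol. One more pair of barriers remains. The barrier in electronic energy above the separated molecules at B3LYP-D3(BJ)/def2-SVP in the gas phase on the methoxy-bearing carbon at terminal nitrogen path, 15.5 kcal/mol, is higher than that on the methoxy-bearing carbon at substituted nitrogen path, 12.6 kcal/mol.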